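`CC(C)(c1cccc(F)c1)[C:3]#[CH:1].C[S:8][OH:4]`

Which of C1-H4, C3-S8 and O4-H4 form and which break in `CC(C)(c1cccc(F)c1)[C:3]#[CH:1].C[S:8][OH:4]>>CC(C)(c1cccc(F)c1)[C:3](=[CH2:1])[S@@:8](C)=[O:4]`, and what margin belongs on the barrier of a further step of this class?

The step drawn here, read from left to right, is a syn addition of a sulfenic acid to an alkyne over five centres, giving the vinyl sulfoxide.

C1-H4 and C3-S8 have to form, and O4-H4 has to break. The alkyne is a terminal one. C1 is its end carbon and carries one hydrogen. C3 is its inner carbon and carries a quaternary carbon, which bears two methyl groups and a phenyl ring with a fluorine in the meta position. The other molecule is the sulfenic acid with a methyl group on sulfur: S8 bears that methyl group and O4, and O4 bears H4. S8 and O4 are directly bonded, so the sulfur and the hydrogen that add to the alkyne come from neighbouring atoms. Each carbon of the alkyne takes one new bond: C1 takes H4 and C3 takes S8. In the product, C1-C3 is a double bond where the alkyne has a triple bond. C1 now bears two hydrogens, and C3 bears S8 and the quaternary carbon. S8 bears the methyl group, C3 and O4, with its bond to O4 drawn double, and it is a stereocentre drawn in one configuration. O4 has S8 as its one neighbour.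

One level throughout, B3LYP-D3(BJ)/def2-SVP, gas phase, geometries and harmonic frequencies included; in this class two molecules meet at the saddle point; each barrier is taken from the separated molecules. The energy that vibrations keep at absolute zero, the zero-point energy, differs between starting point and saddle point: that difference is added to the electronic barrier. The correction of -1.2 kcal/mol carries this step's electronic barrier, 3.5 kcal/mol, to the barrier with zero-point energy, 2.3 kcal/mol. With 338 of the class's steps counted the median correction is -1.3 kcal/mol; four in five range from -1.6 kcal/mol to -0.7 kcal/mol; the step told here lies inside that range. With only the electronic barrier of a further step in hand: take off 1.3 kcal/mol, keep 0.6 kcal/mol as margin; at least four of five counted steps lay inside. The rule's answer for this step is 2.2 kcal/mol, the calculated barrier 2.3 kcal/mol; they part by 0.1 kcal/mol: inside the margin.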